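Start with me at the reactant end of the path, where every bond still stands as drawn on the left of this scheme: `C=C[N:5]=[N+:3]=[N-:4].Brc1ccc([C:6]#[CH:2])cc1>>C=C[n:5]1[n:3][n:4][cH:2][c:6]1-c1ccc(Br)cc1`. As drawn, from left to right, this step is a 1,3-dipolar cycloaddition of an azide to an alkyne.

Take the left side one molecule at a time. In the azide you have a chain of three nitrogen atoms: N5 carries the vinyl group, N3 stands in the middle with the formal positive charge, and N4 at the free end holds the formal negative charge. N3-N4 is drawn as a double bond. In the alkyne, C6 carries the para-bromophenyl ring and C2 carries the hydrogen, and C6-C2 is drawn as a triple bond.

Now read across to the right side. Two new bonds form, N5-C6 and N4-C2. N5 joins the ring-bearing carbon C6 and N4 joins the hydrogen-bearing carbon C2, so the vinyl group and the bromophenyl ring stand on neighbouring atoms of the new ring. The product as drawn holds a five-membered ring of three nitrogen and two carbon atoms. The bromine stays on its benzene ring, and the vinyl group is drawn unchanged.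

That is what the drawing gives you. Keep two matters open as we walk the path: where the transition state lies, and how high it stands. You need the ground rules for the numbers: the level is B3LYP-D3(BJ)/def2-SVP in the gas phase and the energies are given in electronic energy, unless something else is named; a barrier is counted from the complex of the two partners. As for the bonds, the bond orders are of Wiberg's kind, in the IAO basis and the charges are IAO charges.

So, where does the transition state lie? 29% of the stretch of the path in which the bonds change lies before the transition state. Keep your eye on N5-C6 and N4-C2 there. At 29% of the stretch of the path in which the bonds change the electronic energy at B3LYP-D3(BJ)/def2-SVP in the gas phase is 19.4 kcal/mol above the complex of the two partners, with N5-C6 at 2.27 Å (bond order 0.23), N4-C2 at 2.10 Å (0.34).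

How high is the barrier? You are looking at a barrier in electronic energy above the complex of the two partners at B3LYP-D3(BJ)/def2-SVP in the gas phase that comes to 19.4 kcal/mol. Right beside it stands a barrier in electronic energy above the complex of the two partners at ωB97M-V/def2-TZVP//B3LYP-D3(BJ)/def2-SVP in the gas phase that comes to 24.4 kcal/mol.

And how far have the two forming bonds come at the transition state? The two forming bonds have made 22% of their change in bond order at the transition state, on average: by that measure (under 40% early, over 60% late) it is early; where it lies on the way, in per cent of the stretch, is another measure. The path runs in one stage.

Now move along the stretch and stay with N5-C6 and N4-C2. Where do these two stand now? At 97% of the stretch of the path in which the bonds change the electronic energy at B3LYP-D3(BJ)/def2-SVP in the gas phase is 48.0 kcal/mol below the complex of the two partners, with N5-C6 at 1.50 Å (bond order 1.10), N4-C2 at 1.38 Å (1.29).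

From the point at 97% of that stretch the energy has 16.1 kcal/mol yet to fall to the minimum at the product end of the path. The calculation gives a reaction energy in electronic energy between the minima at the two ends of the path at B3LYP-D3(BJ)/def2-SVP in the gas phase that comes to -64.1 kcal/mol.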